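`CN(C)C(=O)[CH:1]=[N+:5]=[N-:9].C1COC([C:8]#[CH:4])O1`

Five atoms, C1, N5, N9, C4 and C8, make up the ring of the reacting atoms at the saddle point of `CN(C)C(=O)[CH:1]=[N+:5]=[N-:9].C1COC([C:8]#[CH:4])O1>>CN(C)C(=O)[C@@H:1]1[N:5]=[N:9][CH:4]=[C:8]1C1OCCO1`. The step drawn here, read from left to right, is a 1,3-dipolar cycloaddition of a diazo compound to an alkyne. In the diazo compound `CN(C)C(=O)[CH:1]=[N+:5]=[N-:9]`, C1 carries one hydrogen and the dimethylamide group, N5 bears a formal positive charge and the terminal N9 a formal negative charge. In the alkyne `[CH:4]#[C:8]C1OCCO1`, C4 is the terminal carbon with its hydrogen, and C8 carries a five-membered ring with two oxygen atoms. Two bonds form, C1-C8 and N9-C4, and they close the new five-membered ring of the product. C1-N5 drops to a single bond. C8-C4 is drawn as a triple bond in the alkyne and as a double bond in the product. At the saddle point the dimethylamide group is s-cis: its carbonyl oxygen lies on the same side of its bond to C1 as the double bond C1-N5.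

The saddle point and the minima on both sides were optimised at B3LYP-D3(BJ)/def2-SVP, and every other level here is a single point on those geometries. How high is the barrier to closing this ring, and how far does its number differ from level to level? How far does the reaction energy differ? Energies are given in electronic energy at B3LYP-D3(BJ)/def2-SVP in the gas phase and a barrier is counted from the complex of the two partners, unless something else is named.

The first single point differs from the geometry's own level in the basis set alone. In electronic energy in the gas phase, the change from B3LYP-D3(BJ)/def2-SVP to B3LYP-D3(BJ)/def2-TZVP//B3LYP-D3(BJ)/def2-SVP raises the barrier, counted from the complex of the two partners, by 2.0 kcal/mol. The second level differs from it in both functional and basis set. In electronic energy in the gas phase, the change from B3LYP-D3(BJ)/def2-SVP to ωB97M-V/def2-TZVP//B3LYP-D3(BJ)/def2-SVP raises the barrier, counted from the complex of the two partners, by 2.9 kcal/mol. The third level keeps the basis set of the geometry's own level and has another functional. In electronic energy in the gas phase, the change from B3LYP-D3(BJ)/def2-SVP to ωB97X-D/def2-SVP//B3LYP-D3(BJ)/def2-SVP raises the barrier, counted from the complex of the two partners, by 2.7 kcal/mol.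

For the barriers themselves, the barrier in electronic energy above the complex of the two partners in the gas phase, always with the saddle point and the minima on both sides as optimised at B3LYP-D3(BJ)/def2-SVP, comes to 20.0 kcal/mol at B3LYP-D3(BJ)/def2-SVP, 22.0 kcal/mol at B3LYP-D3(BJ)/def2-TZVP, 22.9 kcal/mol at ωB97M-V/def2-TZVP and 22.7 kcal/mol at ωB97X-D/def2-SVP.

What separates the two ends of the path? The geometry's own level gives a -43.5 kcal/mol reaction energy at B3LYP-D3(BJ)/def2-SVP in the gas phase, in electronic energy, between the minima at the two ends of the path. The first two single points give a -38.5 kcal/mol reaction energy at B3LYP-D3(BJ)/def2-TZVP//B3LYP-D3(BJ)/def2-SVP in the gas phase, in electronic energy, between the minima at the two ends of the path and a -46.4 kcal/mol reaction energy at ωB97M-V/def2-TZVP//B3LYP-D3(BJ)/def2-SVP in the gas phase, in electronic energy, between the minima at the two ends of the path. The third single point gives a -50.0 kcal/mol reaction energy at ωB97X-D/def2-SVP//B3LYP-D3(BJ)/def2-SVP in the gas phase, in electronic energy, between the minima at the two ends of the path.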